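Look at the two drawings with me. On one side you have `[O-:6][N+:4]#[C:1]Br`, on the other `[O-:6][N+:4]#[C:1]C(F)(F)F`, and each meets the same alkene, `[CH2:8]=[C:2](C)CC`. What sits on the reacting atoms? C1 of the dipole carries a bromine in the bromo member and a trifluoromethyl group in the other, and that is the one difference. N4 and O6 carry no substituent. Across the double bond, C2 bears a methyl and an ethyl group, and C8 is a methylene end. Which bonds must form? C1-C2 forms and O6-C8 forms, in the same step. Each product is a drawn ring of five atoms, `CC[C@:2]1(C)[CH2:8][O:6][N:4]=[C:1]1Br` and `CC[C@:2]1(C)[CH2:8][O:6][N:4]=[C:1]1C(F)(F)F`. The varied group therefore stands on an atom that gains a bond, and the partner of that bond is C2.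

What might you reason from the drawings alone? Here is what a blind forecaster argued. The forecaster reasoned that the filled orbital of this dialkyl alkene would feed the empty orbital of the dipole. It reasoned that the group pulling harder on the dipole should lower that empty orbital and with it the barrier. The trifluoromethyl group was expected to be the stronger pull, with no lone pairs to push back. Bromine should withdraw as well, but its lone pairs would give density back to the dipole. The forecaster concluded that the trifluoromethyl member would have the lower barrier and guessed a size for that gap.

What follows is electronic energy at ωB97M-V/def2-TZVP on geometries from B3LYP-D3(BJ)/def2-SVP in the gas phase wherever nothing else is named, with each barrier counted from the separated molecules. The blind forecast that the trifluoromethyl member would have the lower barrier does not hold: the barrier in electronic energy above the separated molecules at ωB97M-V/def2-TZVP//B3LYP-D3(BJ)/def2-SVP in the gas phase for the bromo member, 13.0 kcal/mol, is lower than that for the trifluoromethyl member, 14.7 kcal/mol. As to the size of the gap, the blind forecast of 2.0 kcal/mol for the gap by which the trifluoromethyl member would lie below the other, both barriers taken in electronic energy above the separated molecules at ωB97M-V/def2-TZVP//B3LYP-D3(BJ)/def2-SVP in the gas phase, came out 3.7 kcal/mol too large. Swap the bromine for the trifluoromethyl group, and in the calculation the barrier in electronic energy above the separated molecules at ωB97M-V/def2-TZVP//B3LYP-D3(BJ)/def2-SVP in the gas phase of the trifluoromethyl member lies 1.7 kcal/mol above that of the bromo member.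

So what does each transition state look like? The bond orders are of Wiberg's kind, in the IAO basis and the charges are IAO charges, at B3LYP-D3(BJ)/def2-SVP. The group that was changed stands on C1. The bond to ask about next is C1-C2. How long is that contact at the saddle point? C1-C2 at the transition state of the trifluoromethyl member, 2.26 Å, is shorter than that bond at the transition state of the bromo member, 2.30 Å. And the other new bond, O6-C8, with the charges on the two alkene carbons? The two members are about the same in the O6-C8 distance, the charge on C2 and the charge on C8, all at the transition state. What about the charge on C1 itself, the atom that bears the group? The charge on C1 at the transition state of the bromo member, -0.14 e, is more negative than that at the transition state of the trifluoromethyl member, -0.07 e. Then turn to O6, at the other end of the dipole. The bromo member has a charge of -0.29 e on O6 at the transition state of the bromo member, and the trifluoromethyl member has a charge of -0.27 e on O6 at the transition state of the trifluoromethyl member.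

How far along the path do these saddle points stand? The transition state is early in both members. Where does the step end? Follow each member through to its ring, and the reaction energy in electronic energy between the separate, relaxed molecules of the two sides at ωB97M-V/def2-TZVP//B3LYP-D3(BJ)/def2-SVP in the gas phase for the trifluoromethyl member, -55.2 kcal/mol, is higher than that for the bromo member, -57.4 kcal/mol. Finally, what of the barriers at the level that supplied the geometries? The barrier in electronic energy above the separated molecules at B3LYP-D3(BJ)/def2-SVP in the gas phase for the bromo member, 7.7 kcal/mol, is lower than that for the trifluoromethyl member, 9.2 kcal/mol.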